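`CC(OC(N[N:6](c1c(cnc(n1)C#N)Br)[C@H:4]1[CH2:1][CH2:3][C@H:8]([NH:5]C(=O)C)[CH2:2][CH2:7]1)=O)(C)C`

I start with the groups on the ring. C8 carries N5, the nitrogen of an acetamide. C4 carries N6, which holds a bromocyanopyrimidine and a nitrogen bearing a carbamate. Here is the drawing: `CC(OC(N[N:6](c1c(cnc(n1)C#N)Br)[C@H:4]1[CH2:1][CH2:3][C@H:8]([NH:5]C(=O)C)[CH2:2][CH2:7]1)=O)(C)C`. I walk the moving part in order, C8-C3-C1-C4-C7-C2, and then C2 back to C8. C8 and C4 face each other across the ring. The motion is a cyclohexane ring passing out of its chair. The chair is the one in which N5 on C8 is equatorial and N6 on C4 is equatorial. The ring carbons C3, C1, C7 and C2 carry only hydrogen. The origin of the geometries and energies is OrbMol v2, a neural network potential.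

The forecaster saw both nitrogens equatorial, trans across the ring, and began from the bare ring's cost of leaving its best chair, a cost paid in eclipsing as the C3-C1 and C2-C7 segments flattened. Neither C8 nor C4 carried a second heavy group, so the forecaster thought a twist form could keep both nitrogens in roughly equatorial-like positions without a severe flagpole clash. The acetamide on N5 was judged simply to follow the ring. The large tertiary N6 was the main concern, already crowded against the hydrogens on C1 and C7, but the twisting could either worsen or relieve that crowding, and the forecaster took the net effect to be small, with a slight rise in the barrier from extra eclipsing next to C4. The amide hydrogen on N5 might reach the carbamate carbonyl or a ring nitrogen if the boat folded the ends together, yet a trans pair reached across poorly, so only a slight stabilisation of the end point was foreseen. The forecaster therefore placed the end near the bare ring's value, and the barrier near the bare ring's too.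

Now I turn to the calculation. The two minima are a chair and a boat-like form. The measure is gas-phase electronic energy, from the starting form, where nothing else is named. What does the ring pay to reach the top? The path demands a climb of 10.5 kcal/mol in electronic energy to the saddle point. A single starting conformer underlies the barrier. On the barrier in electronic energy the forecaster said 10.8 kcal/mol, which is 0.3 kcal/mol too high. I add the thermal terms, and they give a barrier of 11.0 kcal/mol in free energy at 298 K, low modes treated after Grimme. Where does the step end? The step ends 7.0 kcal/mol above its start in electronic energy. For end minus start in electronic energy the forecast stood at 5.5 kcal/mol, 1.5 kcal/mol too low. In free energy at 298 K the end lies at 7.5 kcal/mol against the start. From that end, the saddle point sits 3.5 kcal/mol in electronic energy for the reverse step away. How does the ring's shape change along the way? The ring's puckering amplitude goes from 0.58 Å in the chair to 0.59 Å in the transition state and to 0.72 Å in the boat-like form. The potential aims to copy ωB97M-V in def2-TZVPD. That is the whole path I have in hand. The step ends short of the inverted chair, which was not calculated.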